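An aryl group sits on each of the two carbons of the reacting chain in `FC(F)(F)c1ccc([C:3]#[N+:9][N-:5][C:4](c2ccccc2)=[O:8])cc1>>FC(F)(F)c1ccc(-[c:3]2[o:8][c:4](-c3ccccc3)[n:5][n:9]2)cc1`: C3 carries a benzene ring with the trifluoromethyl group at its para position, and C4 carries an unsubstituted phenyl group. The step drawn here, read from left to right, is a ring closure of an N-acyl nitrile imine to a 1,3,4-oxadiazole. In the reactant the five labelled atoms form an open chain, C3, N9, N5, C4, O8, with each atom bonded to the next. C3 has two neighbours, its aryl ring and N9, and is joined to N9 by a triple bond. N9 bears a formal positive charge and its neighbour N5 a formal negative charge. C4 is a carbonyl carbon: it holds the phenyl group, N5 and a double bond to O8. O8 stands at the end of the chain, with C4 as its sole neighbour. None of the five atoms carries a hydrogen. One new bond is needed: C3-O8 forms, joining the two ends of the chain. No bond breaks in the step. C4-O8 drops to a single bond, N5-C4 rises to a double bond, and C3-N9 drops to a double bond in a drawing with localised bonds. The bond between the two nitrogen atoms stays in place. The product is neutral and carries no formal charges. Its new five-membered ring holds two carbons, two adjacent nitrogens and one oxygen, with O8 between C3 and C4. Geometries from B3LYP-D3(BJ)/def2-SVP; on them electronic energies in the gas phase, barriers from the reactant at its lowest located minimum. This step's barrier reads 6.3 kcal/mol at B3LYP-D3(BJ)/def2-SVP and 6.2 kcal/mol at B3LYP-D3(BJ)/def2-TZVP, a move by -0.1 kcal/mol. Of its class 97 steps are computed alike: for them that move has a median of -0.2 kcal/mol, and eight of ten lie between -0.9 kcal/mol and -0.1 kcal/mol: this step lies at the upper edge of that span. A small median move, -0.2 kcal/mol: what counts on a next step of this class computed alike is the allowance, 0.7 kcal/mol around the barrier at B3LYP-D3(BJ)/def2-SVP with the median added: it held in eight of ten or more of these steps. For this step too the sum came within the allowance: 6.1 kcal/mol, 0.1 kcal/mol from its barrier at B3LYP-D3(BJ)/def2-TZVP; with nothing added the two barriers lie 0.1 kcal/mol apart; this step is itself among the 97 steps counted.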